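What changes at the atoms of this allyl compound, and how high is its barrier?

Start with the drawing: `COC[S@:5](=O)[O:9][CH2:7][CH:8]=[CH2:6]>>COC[S:5](=O)([CH2:6][CH:8]=[CH2:7])=[O:9]`.

As drawn, from left to right, this step is a [2,3] rearrangement of an allyl sulfinate to an allyl sulfone.

In the reactant, S5 carries a methoxymethyl group, a doubly bonded oxygen and the singly bonded O9, and as drawn it is a stereocentre. O9 links S5 to the methylene carbon C7 of the allyl group; C7 is joined to C8, whose double bond runs to the terminal methylene carbon C6. The C7-O9 bond breaks and the new C6-S5 bond forms at the other end of the allyl group. O9-S5 rises to a double bond, and S5 now bears two doubly bonded oxygens. C6-C8 drops to a single bond and C8-C7 rises to a double bond, with C7 as the new terminal methylene carbon.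

Gas phase, electronic energies, barriers from the reactant at its lowest located minimum; the geometries come from B3LYP-D3(BJ)/def2-SVP. At B3LYP-D3(BJ)/def2-SVP this step's barrier is 33.7 kcal/mol, at ωB97M-V/def2-TZVP 34.6 kcal/mol: a move by +0.9 kcal/mol. The moves of 98 steps computed alike in its class have the median +0.7 kcal/mol; eight of ten moves range from -0.7 kcal/mol to +1.6 kcal/mol: this step lies inside that span. The class's median move, +0.7 kcal/mol, is smaller than the allowance, so it is the allowance that counts; for a next step of this class computed alike, add the class's median to its barrier at B3LYP-D3(BJ)/def2-SVP and allow 1.4 kcal/mol either way for the barrier at ωB97M-V/def2-TZVP: for eight of ten or more of the counted steps the allowance was enough. Left as it stands, this step's 33.7 kcal/mol at B3LYP-D3(BJ)/def2-SVP lies 0.9 kcal/mol from its barrier at ωB97M-V/def2-TZVP; the median puts the sum at 34.4 kcal/mol, a distance of 0.2 kcal/mol: within the allowance. This step is itself among the 98 steps counted.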